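Which groups sit on the reacting atoms, and what can be said before any energy is known? The reaction as drawn is `[CH3:7][OH:1].COC[C:3](CC(C)C)=[O:8]>>[CH2:7]=[O:1].COC[C@H:3](CC(C)C)[OH:8]`. In the first molecule, C7 carries H7 and two further hydrogens, and O1 carries H1. In the second, C3 is a carbonyl carbon, double-bonded to O8, with a methoxymethyl group on one side and an isobutyl group on the other. Which bonds have to change? The drawing leaves no doubt. H7-C7 breaks and H7-C3 forms; O1-H1 breaks and H1-O8 forms. C7-O1 rises to a double bond, and C3-O8 drops to a single bond. As drawn, C3 ends up bearing four different groups.

The step drawn here, read from left to right, is an uncatalysed transfer of two hydrogens from an alcohol to a carbonyl group.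

What should that cost? The forecaster reasoned that the cyclic array would be poorly organised with no Lewis acid present. The forecaster judged that C7 would be unactivated as a source of hydride and that C3 would be only weakly electrophilic. The forecaster reasoned that two strong sigma bonds breaking at once should make for a steep climb. And the balance of the whole step? The forecaster reasoned that turning methanol into formaldehyde would cost more than turning the ketone into the secondary alcohol would recover. It thought the carbonyl of formaldehyde would be the weaker one and the less substituted one. It concluded that the step would end uphill.

A sceptic asks next what any energy here would refer to. By convention, what follows is electronic energy at ωB97M-V/def2-TZVP on geometries from B3LYP-D3(BJ)/def2-SVP in the gas phase wherever nothing else is named, with each barrier counted from the separated molecules. How tall is the climb on those terms? The calculation gives a barrier of 31.3 kcal/mol in electronic energy above the separated molecules at ωB97M-V/def2-TZVP//B3LYP-D3(BJ)/def2-SVP in the gas phase. The blind forecast of 45.0 kcal/mol for the barrier in electronic energy above the separated molecules at ωB97M-V/def2-TZVP//B3LYP-D3(BJ)/def2-SVP in the gas phase lies 13.7 kcal/mol over the calculated value.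

Can the count start anywhere else? The two partners also form a complex, and from that minimum the path shows a barrier of 38.5 kcal/mol in electronic energy above the complex of the two partners at ωB97M-V/def2-TZVP//B3LYP-D3(BJ)/def2-SVP in the gas phase. How far apart do the two zeros lie on the level that produced the geometries? Counted from the complex of the two partners the barrier in electronic energy at B3LYP-D3(BJ)/def2-SVP in the gas phase is 11.6 kcal/mol higher than counted from the separated molecules. Keep basis-set superposition in mind: with a double-zeta basis, partners that sit close use each other's basis functions, so the complex and the saddle point both come out a few kcal/mol too low relative to the separated molecules.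

What, then, of the method itself? The structures can stay fixed while the energy evaluation changes. Across the methods at hand, with the saddle point and the minima on both sides kept as optimised at B3LYP-D3(BJ)/def2-SVP, the barrier in electronic energy above the separated molecules in the gas phase comes to 22.3 kcal/mol at B3LYP-D3(BJ)/def2-SVP, 31.2 kcal/mol at B3LYP/6-31G(d), 30.0 kcal/mol at M06-2X/def2-TZVP, 26.0 kcal/mol at ωB97X-D/def2-SVP and 31.3 kcal/mol at ωB97M-V/def2-TZVP. What does each alternative do to the count? Set against B3LYP-D3(BJ)/def2-SVP, B3LYP/6-31G(d)//B3LYP-D3(BJ)/def2-SVP raises the barrier, counted from the separated molecules, by 8.9 kcal/mol, both in electronic energy in the gas phase. Next in the series, set against B3LYP-D3(BJ)/def2-SVP, M06-2X/def2-TZVP//B3LYP-D3(BJ)/def2-SVP raises the barrier, counted from the separated molecules, by 7.7 kcal/mol, both in electronic energy in the gas phase. The third alternative completes the comparison: set against B3LYP-D3(BJ)/def2-SVP, ωB97X-D/def2-SVP//B3LYP-D3(BJ)/def2-SVP raises the barrier, counted from the separated molecules, by 3.7 kcal/mol, both in electronic energy in the gas phase.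

Where does the step lead? The calculation arrives at a reaction energy in electronic energy between the separate, relaxed molecules of the two sides at ωB97M-V/def2-TZVP//B3LYP-D3(BJ)/def2-SVP in the gas phase that comes to 6.5 kcal/mol. The blind forecast of 5.0 kcal/mol for the reaction energy in electronic energy between the separate, relaxed molecules of the two sides at ωB97M-V/def2-TZVP//B3LYP-D3(BJ)/def2-SVP in the gas phase lies 1.5 kcal/mol under the calculated value and counts as a hit. The path has a reaction energy in electronic energy between the minima at the two ends of the path at ωB97M-V/def2-TZVP//B3LYP-D3(BJ)/def2-SVP in the gas phase that comes to 11.4 kcal/mol. The geometry's own method has a reaction energy in electronic energy between the minima at the two ends of the path at B3LYP-D3(BJ)/def2-SVP in the gas phase that comes to 12.2 kcal/mol.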